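`C[CH2:3][CH3:9].N[C:2]#[C:7]N`

Look at the two structures with me and start where the forecaster started. The forecaster pictured two hydrogen atoms leaving the alkane and landing on the triple bond in a single act. What has to happen, read straight off the drawing? C9-H9 breaks and C3-H3 breaks, while C2-H9 forms and C7-H3 forms. The reacting atoms make a ring of six atoms at the transition state. That much is given by the structures.

Now the reasoning toward a barrier. The forecaster reasoned that two strong, unpolarised bonds from carbon to hydrogen would have to be stretched at once. It reasoned that the saturated hydrocarbon would offer no conjugation to steady the partly broken bonds. The forecaster thought the two amino groups would make the alkyne a reluctant taker of hydrogen, and it expected this to push the barrier upward. A costly climb was therefore expected.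

What about the lengths? The forecaster argued that the bond at the secondary carbon should be somewhat weaker than the one at the primary carbon. It expected C3-H3 to be stretched a little further than C9-H9 at the saddle point.

And the look of the transition state? The forecaster expected the step to release a good deal of energy, and it thought this would pull the saddle point toward the reactant side. It reasoned that the intrinsic cost of cleaving two such bonds would keep the moving hydrogens near the midpoint between the carbon they leave and the carbon they reach. The forecaster concluded that the transition state should be called central.

That is the forecast. Now let us name the players for what comes next: partner A is `C[CH2:3][CH3:9]`, which bears C3, H9, H3 and C9, and partner B is `N[C:2]#[C:7]N`, which bears C2 and C7.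

Begin with geometry, one breaking bond at a time. Where does the primary bond start out? The optimised path has a C9-H9 distance of 1.10 Å at the reactant end of the path, and at the top of the path you find a C9-H9 distance of 1.31 Å at the transition state. On this bond, the forecast of 1.37 Å for C9-H9 came out 0.06 Å too long, which counts as a hit.

Turn to the bond at C3. The calculation finds a C3-H3 distance of 1.10 Å at the reactant end of the path and then a C3-H3 distance of 1.34 Å at the transition state. The forecast of 1.41 Å for C3-H3 came out 0.07 Å too long, which counts as a hit.

The two forming bonds complete the ring. For them the saddle point shows a C2-H9 distance of 1.43 Å and a C7-H3 distance of 1.37 Å.

How far have the bonds come? You need one convention before you can ask that: by bond order is meant the Wiberg bond order in the IAO basis, by charge the IAO charge, at B3LYP-D3(BJ)/def2-SVP. With that settled, the four forming and breaking bonds have made 45% of their change in bond order on average at the transition state. Along the way, along the path C3-H3 and C9-H9 change together, and along the path C7-H3 and C2-H9 change together. The calculation also reports a synchronicity of 0.96 at the transition state. As to where the saddle point lies, the blind forecast that the transition state would be central holds: the saddle point is central.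

Only the energy remains. A word on the bookkeeping: barriers are counted from the complex of the two partners; unless something else is named they are given in electronic energy, in the gas phase, at ωB97M-V/def2-TZVP//B3LYP-D3(BJ)/def2-SVP. What does each partner pay to reach its shape at the top? You can see it in one line: the 42.1 kcal/mol of electronic energy to distort partner A, the 21.8 kcal/mol of electronic energy to distort partner B and the electronic interaction energy of -22.5 kcal/mol between them add up to the barrier of 41.4 kcal/mol in electronic energy above the separated molecules at B3LYP-D3(BJ)/def2-SVP in the gas phase. Between the two ends of the path the calculation gives a reaction energy in electronic energy between the minima at the two ends of the path at ωB97M-V/def2-TZVP//B3LYP-D3(BJ)/def2-SVP in the gas phase that comes to -16.6 kcal/mol. How high is the climb itself? Computed for this step is a barrier in electronic energy above the complex of the two partners at ωB97M-V/def2-TZVP//B3LYP-D3(BJ)/def2-SVP in the gas phase that comes to 53.8 kcal/mol. Here the blind forecast of 47.0 kcal/mol for the barrier in electronic energy above the complex of the two partners at ωB97M-V/def2-TZVP//B3LYP-D3(BJ)/def2-SVP in the gas phase came out 6.8 kcal/mol too low.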